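In `C[C:5]1=[CH:13][CH2:10][CH2:3][CH:4]=[C:11]1F.C[C:2]#[C:8]C>>C[c:5]1[cH:13][cH:10][cH:3][cH:4][c:11]1F.C/[CH:2]=[CH:8]\C`, two bonds have to form and two have to break. H10-C2 and H3-C8 form; H10-C10 and C3-H3 break. As drawn, from left to right, this step is a transfer of two hydrogens from a cyclohexadiene to an alkyne, drawn as one step.

Where do the two hydrogens come from, and where do they go? The ring of `C[C:5]1=[CH:13][CH2:10][CH2:3][CH:4]=[C:11]1F` has six carbons. C5 carries a methyl group and C11 a fluorine, while C10 and C3 are the two neighbouring ring carbons that hold H10 and H3. Each of the two alkyne carbons, C2 and C8, carries a methyl group and takes up one hydrogen: H10 goes to C2, H3 goes to C8.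

What becomes of the carbon frameworks? C2-C8 is a triple bond in `CC#CC` and a double bond in `C/C=C\C`. In the ring, C10-C3 gains double-bond character, and `Cc1ccccc1F` keeps the methyl group and the fluorine on its ring of six carbons.

At which level was the saddle point found? Its geometry, like those of the minima on both sides, was optimised at B3LYP-D3(BJ)/def2-SVP in the gas phase; B3LYP-D3(BJ)/def2-TZVP and B3LYP/6-31G(d) are single points on those geometries. How high does the saddle point lie, and how far does that height differ between levels? From here on, unless something else is named, an energy here is an electronic energy at B3LYP-D3(BJ)/def2-SVP in the gas phase and a barrier is counted from the separated molecules.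

What does going to B3LYP-D3(BJ)/def2-TZVP do to the barrier? Set against B3LYP-D3(BJ)/def2-SVP, B3LYP-D3(BJ)/def2-TZVP//B3LYP-D3(BJ)/def2-SVP raises the barrier, counted from the separated molecules, by 3.8 kcal/mol; both barriers are in electronic energy in the gas phase.

And what does going to B3LYP/6-31G(d) do to it? Set against B3LYP-D3(BJ)/def2-SVP, B3LYP/6-31G(d)//B3LYP-D3(BJ)/def2-SVP raises the barrier, counted from the separated molecules, by 8.6 kcal/mol; both barriers are in electronic energy in the gas phase.

How high is the barrier itself at each level? The calculation starts from a barrier of 26.4 kcal/mol in electronic energy above the separated molecules at B3LYP-D3(BJ)/def2-SVP in the gas phase. Next comes a barrier of 30.2 kcal/mol in electronic energy above the separated molecules at B3LYP-D3(BJ)/def2-TZVP//B3LYP-D3(BJ)/def2-SVP in the gas phase. The last of the three is a barrier of 35.0 kcal/mol in electronic energy above the separated molecules at B3LYP/6-31G(d)//B3LYP-D3(BJ)/def2-SVP in the gas phase.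

What energy separates the two sides of the reaction? For this step the calculation has a reaction energy of -47.4 kcal/mol in electronic energy between the separate, relaxed molecules of the two sides at B3LYP-D3(BJ)/def2-SVP in the gas phase. Next comes a reaction energy of -46.3 kcal/mol in electronic energy between the separate, relaxed molecules of the two sides at B3LYP-D3(BJ)/def2-TZVP//B3LYP-D3(BJ)/def2-SVP in the gas phase. The last of the three is a reaction energy of -46.4 kcal/mol in electronic energy between the separate, relaxed molecules of the two sides at B3LYP/6-31G(d)//B3LYP-D3(BJ)/def2-SVP in the gas phase. Outside that comparison, ωB97M-V/def2-TZVP, which benchmarks usually find more accurate, gives this step a barrier of 37.3 kcal/mol on the same geometries.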